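The bonds to be made and broken can be read from the drawing: `O=[C:6]=[CH:2]Cl.O=[C:3]=[CH:5]Cl>>O=[C:6]1[C@H:2](Cl)[C:3](=O)[C@@H:5]1Cl`. As drawn, from left to right, this step is a [2+2] cycloaddition of two ketenes to a cyclobutane-1,3-dione. C2-C3 and C6-C5 are the two new bonds, and each joins a carbon of one molecule to a carbon of the other. No bond is broken outright: C2-C6 drops to a single bond, and C5-C3 drops to a single bond. Both starting molecules are chloroketene, each with a central carbon double-bonded to oxygen and to a terminal carbon. C6 and C3 are the central carbons. C2 and C5 are the terminal carbons, each bearing one chlorine and one hydrogen. The product is a four-membered ring running C6, C2, C3, C5, with stereocentres drawn at C2 and C5. The structures are the gas-phase ones throughout, and a solvent model is laid on them in single-point calculations; one level serves throughout, B3LYP-D3(BJ)/def2-SVP, and the energies are electronic; the zero of every barrier is the separated molecules. This step has a barrier of 8.1 kcal/mol in the gas phase and one of 4.1 kcal/mol in a conductor-like polarizable continuum model of acetonitrile; the shift with the change of medium is -4.0 kcal/mol. Taking the 45 counted steps of the class together, the shift of the barrier has -4.7 kcal/mol as its median and -6.5 kcal/mol to -3.3 kcal/mol as the span of eight in ten; this step is one of the counted; it lies within that span. Should a further step of the class come up, take 4.7 kcal/mol off its barrier in the gas phase to estimate the one in the conductor-like model of acetonitrile, plus or minus 1.8 kcal/mol, the span's greatest distance from the median; what the margin covers is the shift's spread among the counted steps, not a model's error. With this step's own numbers the rule reads 8.1 kcal/mol less 4.7 kcal/mol, or 3.4 kcal/mol; computed in the conductor-like model of acetonitrile, the barrier is 4.1 kcal/mol; the two lie 0.7 kcal/mol apart, inside the margin; without the 4.7 kcal/mol of the rule the gap is 4.0 kcal/mol.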